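In `CO[C:11]1=[CH:6][CH2:1][CH:9]=[C:8](C)[CH2:4]1>>CO[c:11]1[cH:6][cH:1][cH:9][c:8](C)[cH:4]1.[H][H]`, C11 of the six-membered ring bears a methoxy group and C8 a methyl group, and these two carbons flank the methylene carbon C4. The other methylene carbon, C1, lies opposite C4 in the ring and is flanked by C6 and C9, each bearing one hydrogen. As drawn, from left to right, this step is a loss of dihydrogen from a cyclohexa-1,4-diene to an arene. The ring double bonds of the diene are C6-C11 and C8-C9. One hydrogen comes from each methylene carbon: C4-H4 and H1-C1 break, and H1-H4 forms, giving `[H][H]`. What is new in `CO[c:11]1[cH:6][cH:1][cH:9][c:8](C)[cH:4]1` is the benzene ring: C1-C6, C1-C9, C11-C4 and C4-C8 gain double-bond character, and C1 and C4 each now bear a single hydrogen. Electronic energies in the gas phase, barriers from the reactant at its lowest located minimum; both levels on geometries from B3LYP-D3(BJ)/def2-SVP. Between B3LYP/def2-SVP and B3LYP-D3(BJ)/def2-SVP this step's barrier moves by -2.4 kcal/mol: from 51.6 kcal/mol to 49.2 kcal/mol. Eight of ten of the 100 steps of its class computed alike show a move between -2.5 kcal/mol and -1.9 kcal/mol, with a median of -2.3 kcal/mol: this step lies inside that span. The barrier at B3LYP-D3(BJ)/def2-SVP of a next step computed alike is estimated by its barrier at B3LYP/def2-SVP with the class's median added, give or take 0.4 kcal/mol: of the steps counted, eight of ten or more bear that out. With nothing added this step's barrier at B3LYP/def2-SVP lies 2.4 kcal/mol from the one at B3LYP-D3(BJ)/def2-SVP; the class's median brings it to 49.3 kcal/mol, which is 0.1 kcal/mol off: within the allowance. This step belongs to the 100 steps counted.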